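Let us start with what stands on the whiteboard. One partner is `[H]/[N:8]=[N:7]/N=C`: an azo unit N7-N8 in which N8 carries a hydrogen and sits at the end of the chain, while N7 is tied to the nitrogen of a methylene imine group. The other partner is `C=[CH:5][NH2:9]`: C5 is a vinylic carbon that carries H5, has a terminal methylene carbon on one side and the amino nitrogen N9 on the other, and N9 carries H9. On the product side we have `C=N[NH:7][NH2:8]` and `C=[C:5]=[NH:9]`. Two hydrogens change hands. The bond C5-H5 breaks and the bond H5-N7 forms. The bond N9-H9 breaks and the bond H9-N8 forms. The bond N7-N8 drops to a single bond, and N9-C5 rises to a double bond. The reacting atoms close a ring of six at the transition state.

What would one say from the structures alone? A forecaster reasoned that the two hydrogens are unequal. It reasoned that H9 is polar and moves to a terminal nitrogen with a lone pair, which it judged to be the more basic site. The vinylic hydrogen was thought to be bound strongly and without polarity, and its target N7 was thought to be the poorer nucleophile. The forecaster therefore expected the transfer between the nitrogens to run before the transfer from carbon, and it expected a path of two-stage character over a single saddle. It also argued that the enamine partner should give up its conjugation and go into a cumulated unit, so that the step should be energetically costly. From that the forecaster concluded that the transition state would be late. The barrier it guessed rested on the cost it assumed for cleaving a vinylic bond to hydrogen.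

Now we walk along the path, and we need two conventions. For the energies, barriers are counted from the complex of the two partners; unless something else is named they are given in electronic energy, in the gas phase, at B3LYP-D3(BJ)/def2-SVP. For the bonds, by bond order is meant the Wiberg bond order in the IAO basis.

We look at the reactant end of the stretch and ask where the two hydrogens stand between their old and new neighbours. In the calculation, 1% into the stretch of the path in which the bonds change, the electronic energy at B3LYP-D3(BJ)/def2-SVP in the gas phase stands at 19.9 kcal/mol above the complex of the two partners; H5-N7 is 1.76 Å long (bond order 0.07), H9-N8 is 1.82 Å long (0.08), C5-H5 is 1.09 Å long (0.86), N9-H9 is 1.02 Å long (0.84).

Next we go to the top of the profile and look at the same four bonds. There, 54% into that stretch the energy stands at 49.5 kcal/mol; H5-N7 is 1.23 Å long (bond order 0.53), H9-N8 is 1.30 Å long (0.44), C5-H5 is 1.39 Å long (0.37), N9-H9 is 1.26 Å long (0.48).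

Where on the path is that? The answer of the calculation is that the transition state comes at 54% of the stretch of the path in which the bonds change. On the position, then, the blind forecast that the transition state would be late does not hold: judged by how far the bond changes have come, the transition state is central.

How do the four bonds compare at that point? For the hydrogen that leaves carbon, C5-H5 and H5-N7 are about equally far along at the transition state. For the hydrogen that leaves nitrogen, H9-N8 and N9-H9 are about equally far along at the transition state. Between the two breaking bonds, C5-H5 is further along than N9-H9 at the transition state.

Which of the new bonds comes first along the path? We note that H5-N7 is half changed at 51% of the stretch of the path in which the bonds change, and that H9-N8 is half changed at 56% of that stretch. As to the sequence, the blind forecast that H9-N8 would change before H5-N7 along the path stays open: the calculation does not settle it. The forecast that the path would run in two stages does not hold: along the path the bonds change in one stage.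

That leaves the height. The path's own summit corresponds to a barrier in electronic energy above the complex of the two partners at B3LYP-D3(BJ)/def2-SVP in the gas phase that comes to 49.5 kcal/mol. On the same geometries the second level yields a barrier in electronic energy above the complex of the two partners at ωB97M-V/def2-TZVP//B3LYP-D3(BJ)/def2-SVP in the gas phase that comes to 58.1 kcal/mol. For the barrier height, the blind forecast of 37.0 kcal/mol for the barrier in electronic energy above the complex of the two partners at B3LYP-D3(BJ)/def2-SVP in the gas phase came out 12.5 kcal/mol too low.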